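The question is which bonds change between the labelled atoms in `COC(=O)[c:5]1c(=O)o[cH:4][cH:1][cH:6]1.C/[CH:7]=[CH:8]/C=O>>COC(=O)[C@@:5]12C(=O)O[C@@H:4]([CH:1]=[CH:6]1)[C@H:7](C)[C@H:8]2C=O`, and what barrier this step has.

C5 of the ring carries a methyl ester group and stands next to the lactone carbonyl carbon; C4 carries a hydrogen and is bonded to the ring oxygen. C6 and C1 lie between these two carbons, each with a hydrogen. In the aldehyde partner, C8 carries the formyl group and C7 the methyl group, each with a hydrogen as well, and these two groups stand trans across the C7-C8 double bond.

The step drawn here, read from left to right, is a Diels-Alder reaction of a 2-pyrone with an alkene.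

The ring partner is a six-membered lactone with the C5-C6 and C1-C4 double bonds, joined through the C6-C1 single bond; these four carbons are the diene and C7-C8 is the alkene. C5-C8 forms and C4-C7 forms. C5-C6, C1-C4 and C8-C7 each drop to a single bond, and C6-C1 rises to a double bond. The product is bicyclic: a new six-membered carbocycle runs through C5, C6, C1, C4, C7 and C8, and the lactone carbonyl and ring oxygen bridge C5 and C4. C5 is now a quaternary carbon bearing the ester group, the lactone carbonyl carbon, C6 and C8. C4 bears its hydrogen, the ring oxygen, C1 and C7. C7 and C8 keep the methyl and formyl groups and are now singly bonded to each other.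

Both barriers are electronic energies in the gas phase, counted from the separated molecules, on geometries from B3LYP-D3(BJ)/def2-SVP. The barrier of this step: 25.9 kcal/mol at B3LYP/def2-SVP; 13.0 kcal/mol at B3LYP-D3(BJ)/def2-SVP; the move, -12.9 kcal/mol. Among the 180 steps of its class computed alike the median move is -12.4 kcal/mol; between -13.5 kcal/mol and -11.0 kcal/mol lie eight of ten: this step lies inside that span. The barrier at B3LYP-D3(BJ)/def2-SVP of a next step computed alike is estimated by its barrier at B3LYP/def2-SVP with the class's median added, give or take 1.4 kcal/mol: the sum lay that near in eight of ten or more of the steps counted. This step itself: 25.9 kcal/mol at B3LYP/def2-SVP against 13.0 kcal/mol at B3LYP-D3(BJ)/def2-SVP, 12.9 kcal/mol apart; with the median added 13.5 kcal/mol, 0.5 kcal/mol apart: within the allowance. The 180 steps counted include this step.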